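Exam question: for the step `[H]/N=C(/N)[CH:4]=[O:7].C[O:5][CH3:6]>>[H]/N=C(/N)[CH:4]([O:7][CH3:6])[O:5]C`, how far does the barrier differ between two kinds of calculation on one set of geometries, does this step go with its class, and what allowance applies to a next step of that class?

The reacting carbon C4 of `[H]/N=C(/N)[CH:4]=[O:7]` is an aldehyde carbon: it bears one hydrogen, is double-bonded to O7, and is bonded to a carbon that carries an amino group and a double bond to a nitrogen with one hydrogen. In the partner `C[O:5][CH3:6]`, dimethyl ether, the reacting oxygen O5 stands between two methyl groups, and C6 is the carbon of one of them. Two carbon-oxygen bonds form, a carbon-oxygen bond breaks and a carbon-oxygen double bond becomes a single bond: this step and the other members of its class, steps that start from two molecules, taken from a public data set and computed anew, share this pattern of bonds. In the steps of one class the same bonds change and the same ones share an atom; the members have at most 10 non-hydrogen atoms.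

The O5-C4 bond forms at the aldehyde carbon, and the C6-O7 bond forms at the aldehyde oxygen. The C6-O5 bond breaks, and the C4-O7 bond drops to a single bond. At the saddle point the reacting atoms C4, O5, C6 and O7 form a ring of four atoms. In the product `[H]/N=C(/N)[CH:4]([O:7][CH3:6])[O:5]C`, C4 bears two methoxy groups, one through O5 and one through O7, beside its hydrogen and the carbon with the amino group.

Counted from the separated molecules: electronic energies, gas phase, geometries from B3LYP-D3(BJ)/def2-SVP throughout. This step's barrier is 61.8 kcal/mol at B3LYP-D3(BJ)/def2-SVP and 63.9 kcal/mol at ωB97M-V/def2-TZVP: it moves by +2.1 kcal/mol. That move has a median of +2.9 kcal/mol in its class (102 steps computed alike) and runs from +1.4 kcal/mol to +4.6 kcal/mol in eight of ten: this step lies inside that span. For a next step of this class computed alike, add the class's median to its barrier at B3LYP-D3(BJ)/def2-SVP and allow 1.7 kcal/mol either way for the barrier at ωB97M-V/def2-TZVP: it held in eight of ten or more of these steps. If nothing is added, this step's barrier at B3LYP-D3(BJ)/def2-SVP is 2.1 kcal/mol off the one at ωB97M-V/def2-TZVP; the class's median added gives a sum of 64.7 kcal/mol, 0.8 kcal/mol away: within the allowance. This step belongs to the 102 steps counted.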